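Bonds to make and break in `Fc1c(F)c(F)c(/[CH:2]=[CH:7]/[CH2:6][S:4][C:9]#[N:3])c(F)c1F>>Fc1c(F)c(F)c([C@@H:2]([N:3]=[C:9]=[S:4])[CH:7]=[CH2:6])c(F)c1F`: N3-C2 forms and S4-C6 breaks. As drawn, from left to right, this step is a [3,3]-sigmatropic rearrangement of an allylic cyanate or thiocyanate to an isocyanate or isothiocyanate.

The reactant is an allylic thiocyanate. Its carbon chain runs C2, C7, C6, with the double bond between C2 and C7 drawn trans. C2 carries one hydrogen and a pentafluorophenyl group, a six-membered carbon ring with a fluorine on each of its five free positions. C7 carries one hydrogen. C6 is a methylene carbon bonded to S4, and S4 carries the cyano group, with C9 as its carbon and N3 as its nitrogen.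

The product is an allylic isothiocyanate. C2 holds four different partners: hydrogen, the pentafluorophenyl group, C7 and N3. It is a stereocentre, drawn as one configuration. C7-C2 drops to a single bond. C6-C7 rises to a double bond, and C6 becomes the methylene end of a vinyl group. C9-S4 rises to a double bond. N3-C9, triple in the reactant, is a double bond in the product, and C9 has a double bond on each side. At the saddle point the reacting atoms form a ring of six atoms, in the sequence C2, C7, C6, S4, C9, N3.

The geometries are those optimised in the gas phase, and a solvent model enters by single-point energies on them; each barrier stands above the reactant at its lowest located minimum; the level is B3LYP-D3(BJ)/def2-SVP throughout, and the kind of energy is electronic. In a conductor-like polarizable continuum model of acetonitrile this step's barrier is 19.8 kcal/mol; in the SMD (solvation model based on density) continuum model of acetonitrile it is 18.9 kcal/mol, and the shift is -0.9 kcal/mol. Looking at all 384 counted steps of this class, the median shift of the barrier is -0.7 kcal/mol; eight of ten lie between -1.3 kcal/mol and -0.3 kcal/mol; this step, itself counted, lies within that span. Where a further step of this class comes in, its barrier in the conductor-like model of acetonitrile less 0.7 kcal/mol stands for the one in the SMD model of acetonitrile; the margin that goes with the estimate is 0.6 kcal/mol, the span's greatest distance from the median; the margin is on the shift alone, not on how true either model is; with 0.6 kcal/mol of margin on 0.7 kcal/mol, eight cases of ten share the sign of the shift, while its size runs from -1.3 kcal/mol to -0.3 kcal/mol. Taking this step as the case, 19.8 kcal/mol less 0.7 kcal/mol is 19.1 kcal/mol, while the SMD model of acetonitrile gives 18.9 kcal/mol; the gap, 0.2 kcal/mol, lies inside the margin; had nothing been taken off, 0.9 kcal/mol would lie between the two. On the same geometries the more reliable ωB97M-V/def2-TZVP puts this step's gas-phase barrier 8.7 kcal/mol higher than B3LYP-D3(BJ)/def2-SVP does.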